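The forecaster could see the two drawn structures, the list of bonds that change and nothing else: no geometry of the saddle point, no energy. The reactant is `[H]/[O+:4]=[C-:5]/[CH:6](O)[CH:3]=O` and the product is `O=[CH:3]/[C:5]([OH:4])=[CH:6]/O`. Reading the drawings side by side, C3 is the formyl carbon. In the reactant it is bonded to C6, in the product to C5. So C5-C3 forms and C6-C3 breaks, and the three reacting atoms C3, C5 and C6 make a ring of three atoms at the transition state. C6 bears a hydroxyl group on both sides, and C5 bears O4.

The forecaster reasoned that the product gains a full carbon-carbon double bond joined up with the aldehyde group, so that the step should release a great deal of energy. A transition state for such a step was expected to look like the reactant, and the forecaster called it early. On the barrier, the forecaster argued that formyl groups should migrate readily to a carbene carbon. The forecaster thought the hydroxyl group on C6 would help by pushing electrons toward the developing double bond. Against that, the forecaster reasoned that O4 should feed electrons into the carbene carbon and steady the reactant, which would push the barrier up. Weighing the two, the forecaster expected a value clearly below that of a hydrogen shift in the same kind of carbene. For the geometry, the forecaster expected the breaking bond to be stretched only moderately beyond a normal single bond. The forming contact should still be long, the forecaster thought, with the formyl group bridging but nearer its origin.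

Bond orders (Wiberg, IAO basis) and IAO charges are ours, at B3LYP-D3(BJ)/def2-SVP on the geometries of the RGD1 data set. The saddle point and the energies are that set's own: electronic energies at B3LYP-D3/TZVP in the gas phase, each side as the set optimised it. The set assigned the saddle point to this reaction with a trained classifier, and it reports no path followed from it at a DFT level.

At the three-atom ring, the optimised saddle point has C5-C3 measuring 1.97 Å at the transition state. For this forming bond, the forecast of 2.00 Å for C5-C3 was 0.03 Å too long, which counts as a hit. The bond that breaks comes next: the same structure shows C6-C3 measuring 1.73 Å. The forecast of 1.72 Å for C6-C3 was 0.01 Å too short, which counts as a hit.

Bond orders tell how far each of the two has changed. On the new bond: C5-C3 stands at 34% of its change in bond order. On the old one: C6-C3 stands at 36% of its change in bond order. The two flanking bonds are found as C5-O4 with a bond order of 1.24 and C6-C5 with a bond order of 1.22. As to where the saddle point sits between the two sides, the blind forecast that the transition state would be early holds: the transition state is early.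

Now the energies. The calculation finds a reaction energy that comes to -49.0 kcal/mol. The way back has a 60.4 kcal/mol reverse barrier above the product. In the forward direction the formyl shift faces an 11.4 kcal/mol barrier above the reactant. On that figure, the blind forecast of 13.0 kcal/mol for the barrier was 1.6 kcal/mol too high, which counts as a hit.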